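`C1CC1[C:3]([CH:4]=[CH2:7])=[O:6].C1C[CH:2]=[CH:8]1>>C1CC1[C:3]1=[CH:4][CH2:7][C@H:8]2CC[C@H:2]2[O:6]1`

`c1coc([C:3]([CH:4]=[CH2:7])=[O:6])c1.C1C[CH:2]=[CH:8]1>>c1coc([C:3]2=[CH:4][CH2:7][C@H:8]3CC[C@H:2]3[O:6]2)c1`

The pair shown is made of two reactions of a single class: from left to right as drawn, a hetero-Diels-Alder reaction of a heterodiene with an alkene each time.

The cyclopropyl member and the 2-furyl member share their alkene partner and the whole set of bond changes. On the left-hand side of each stand two molecules: cyclobutene, with its double bond between C2 and C8, and a vinyl ketone, whose carbonyl carbon C3 carries oxygen O6 and the vinyl unit C4 and C7. On the right-hand side of each stands one molecule, a six-membered ring of O6, C3, C4, C7, C8 and C2, fused to the four-membered ring through C2 and C8. Two new bonds close that ring: C7-C8 forms, and O6-C2 forms. The drawings also trade double bonds for single ones: C3-O6 drops to a single bond, C7-C4 drops to a single bond, and C8-C2 drops to a single bond, while C4-C3 rises to a double bond. The one group that is changed is the substituent on C3, a cyclopropyl ring in the cyclopropyl member and a 2-furyl ring in the 2-furyl member. On the left-hand side it sits on the carbonyl carbon. On the right-hand side it sits on the ring carbon bonded to O6 and C4. On both sides, then, it stands directly on an atom whose bonds change.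

A reaction energy is, for both members, the difference between the separate, relaxed molecules of the two sides, left-hand side subtracted from right-hand side; only the medium changes; the reaction energies stay electronic and at B3LYP-D3(BJ)/def2-SVP; structures are not part of the comparison: reactants and products are the gas-phase ones in both media; a difference of 1.0 kcal/mol or less is too close to call; above that, the lower reaction energy is the more negative or less positive one.

The cyclopropyl member has a reaction energy of -34.6 kcal/mol in the gas phase, the 2-furyl member one of -35.8 kcal/mol, so that the 2-furyl member lies 1.2 kcal/mol lower.

In a conductor-like polarizable continuum model of toluene, -33.0 kcal/mol is computed as the reaction energy of the cyclopropyl member, -34.4 kcal/mol as that of the 2-furyl member; the 2-furyl member's reaction energy is the lower of the two, by 1.4 kcal/mol.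

On paper, the 2-furyl member's reaction forwards and the cyclopropyl member's backwards add up to an exchange, whose energy is the 2-furyl member's reaction energy less the cyclopropyl member's.

Between the gas phase and the conductor-like model of toluene the shifts in reaction energy are +1.6 kcal/mol for the cyclopropyl member, +1.4 kcal/mol for the 2-furyl member; the difference was -1.2 kcal/mol and becomes -1.4 kcal/mol: a change of 0.2 kcal/mol.

For this class the count runs over 112 pairs, which draw on 141 reactions: by size, reaction energies shift by 1.4 kcal/mol in the median and differences change by 0.3 kcal/mol; eight in ten differences change by no more than 0.7 kcal/mol; for the 76 pairs that can be ranked in the gas phase, the ranking in the conductor-like model of toluene is the same in 74, reversed in none and too close to call in 2; this pair was itself counted.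

For a pair of the class that was not counted, estimate the difference in the conductor-like model of toluene by the one in the gas phase; eight times out of ten the two lie within 0.7 kcal/mol; of the 76 ranked pairs the ranking survives in 74; single reaction energies are shifted at least twice as much, 1.4 kcal/mol against 0.3 kcal/mol in the median; agreement between the two settings is counted; the accuracy of the continuum model is a separate matter.

In this pair the difference changes by 0.2 kcal/mol, within the rule's 0.7 kcal/mol; the 2-furyl member stays the lower member, in the gas phase and in the conductor-like model of toluene.

How often such an estimate holds was counted on some computed cases of the class; for further cases it may hold less often.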